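The forecaster thought of a bent chain of three nitrogens meeting a plain alkene on seeing `C/[N:4]=[N+:6](\C)[N-:7]C(=O)C(F)(F)F.C/[CH:9]=[CH:2]/C>>C[N:4]1[N:6](C)[N:7](C(=O)C(F)(F)F)[C@@H:2](C)[C@@H:9]1C`. The step drawn here, read from left to right, is a 1,3-dipolar cycloaddition of an azimine to an alkene. Partner A is `C/[N:4]=[N+:6](\C)[N-:7]C(=O)C(F)(F)F`, which bears N4, N6 and N7, and partner B is `C/[CH:9]=[CH:2]/C`, which bears C2 and C9.

I read the drawing and commit to it. N4 carries a methyl group. N6 carries a methyl group and a formal positive charge. N7 carries a trifluoroacetyl group and a formal negative charge. C9 and C2 each carry a methyl group. Two bonds form: N4-C9 and N7-C2. N4-N6 drops to a single bond. C9-C2 drops to a single bond. The product is a five-membered ring of three nitrogens and two carbons.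

Now the barrier, as seen from the structures alone. The forecaster reasoned that a dipole already bent would need little bending. The forecaster reasoned, probably mistakenly, that the trifluoroacetyl group would weaken the favourable orbital interaction with the alkene; an acceptor lowers the dipole's LUMO, which should strengthen that interaction. The alkene was thought to offer no activation of its own. The forecaster judged the barrier from these opposing pulls.

Then the two new bonds. The forecaster reasoned, probably mistakenly, that N4 would be the more nucleophilic end because it carries only a methyl group; in this acylated azimine N4 is more likely the electrophilic end. In the forecaster's view, N7 should be deactivated because its lone pair would be partly drawn into the carbonyl. N4-C9 should therefore be the shorter of the two at the transition state, and N7-C2 should be the longer. Both distances were expected to lie away from the final bond lengths.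

One question remains: the look of the transition state. The forecaster reasoned that two new sigma bonds would more than repay one lost pi bond and a delocalized dipole. The forecaster concluded that the step should release a great deal of energy and that the transition state should be early.

I turn to the calculation. The path runs in one stage. At the saddle point the optimised structure has a single imaginary frequency of 345i cm-1. I look at that motion. In it, N4-C9 makes up 65% of the stretching of the two forming bonds in the imaginary mode, and N7-C2 makes up 35% of the stretching of the two forming bonds in the imaginary mode.

Energies come next. What follows is enthalpy at ωB97M-V/def2-TZVP on geometries from B3LYP-D3(BJ)/def2-SVP in the gas phase wherever nothing else is named, with each barrier counted from the separated molecules. I start with the parts of the climb. The 11.0 kcal/mol of electronic energy to distort partner A, the 12.5 kcal/mol of electronic energy to distort partner B and the electronic interaction energy of -17.8 kcal/mol between them add up to the barrier of 5.7 kcal/mol in electronic energy above the separated molecules at B3LYP-D3(BJ)/def2-SVP in the gas phase. I compare the two partners. The electronic distortion energy of partner A at B3LYP-D3(BJ)/def2-SVP in the gas phase, 11.0 kcal/mol, is smaller than that of partner B, 12.5 kcal/mol. For the quantity I care about here, the calculation gives a 15.7 kcal/mol barrier in enthalpy above the separated molecules at ωB97M-V/def2-TZVP//B3LYP-D3(BJ)/def2-SVP in the gas phase. The blind forecast of 17.0 kcal/mol for the barrier in enthalpy above the separated molecules at ωB97M-V/def2-TZVP//B3LYP-D3(BJ)/def2-SVP in the gas phase was 1.3 kcal/mol too high, which counts as a hit. Between the two ends of the step stands a reaction energy of -35.3 kcal/mol in enthalpy between the separate, relaxed molecules of the two sides at ωB97M-V/def2-TZVP//B3LYP-D3(BJ)/def2-SVP in the gas phase.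

I go back to the saddle point, one bond at a time. The bond on the methyl-bearing nitrogen comes up now, with an N4-C9 distance of 2.05 Å at the transition state. The forecast of 2.15 Å for N4-C9 was 0.10 Å too long, which counts as a hit. The path ends with an N4-C9 distance of 1.46 Å at the product end of the path.

I move to the acylated nitrogen. Its new bond stands at an N7-C2 distance of 2.16 Å at the transition state. The forecast of 2.35 Å for N7-C2 was 0.19 Å too long. The optimised product end has an N7-C2 distance of 1.49 Å at the product end of the path.

I need a yardstick for the electrons. The bond orders are of Wiberg's kind, in the IAO basis and the charges are IAO charges, at B3LYP-D3(BJ)/def2-SVP. I take the charge on each partner. Partner A has taken up 0.17 e of charge at the transition state, and partner B has given up 0.17 e of charge at the transition state.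

I take the new bonds by order. The saddle point has an N4-C9 bond order of 0.44 at the transition state and an N7-C2 bond order of 0.34. The two bonds drawn double on the left stand at an N4-N6 bond order of 1.30 and a C9-C2 bond order of 1.40. I put the new bonds on a scale from start to finish. N4-C9 stands at 45% of its change in bond order, and N7-C2 stands at 36% of its change in bond order. On average the two forming bonds stand at 41% of their change in bond order. The blind forecast that the transition state would be early does not hold: the transition state is central.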